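The forecaster could see the drawn structures, the bonds that change, the level and the medium; it could see no number of the calculation. The step as drawn is `N#CC[C:2]1=[C:3](Cl)[CH2:4][O:7][C:6](=O)[CH2:8]1>>N#CC[C:2]([C:3](Cl)=[CH2:4])=[CH2:8].O=[C:6]=[O:7]`.

The step drawn here, read from left to right, is a retro-hetero-Diels-Alder loss of carbon dioxide from a 3,6-dihydro-2-pyranone to a diene.

What do the structures show? The reactant is a six-membered ring. Its ring atoms are C2, C3, C4, O7, C6 and C8. C2 and C3 carry the drawn double bond, with a cyanomethyl group on C2 and chlorine on C3. C6 is the carbonyl carbon, joined to O7 and to C8. Read from left to right, C8-C6 and C4-O7 break, and the ring opens into two fragments. C8-C2 rises to a double bond, and so does C3-C4. O7-C6 rises to a double bond as well, while C2-C3 drops to a single bond.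

What barrier should such a step have? The forecaster reasoned that carbon dioxide would be a very poor partner in the addition running the opposite way. It inferred that the loss of carbon dioxide should be correspondingly demanding. The forecaster thought that the diene would be only slightly stabilized relative to the ring compound.

What should the two breaking bonds look like at the top of the climb? The forecaster judged C4-O7 to be the weaker and more polar bond. It reasoned that C4-O7 should be stretched more than C8-C6, and it expected a separate length for each.

Where should the top of the climb sit along the path? The forecaster assumed that the step would be roughly thermoneutral to mildly endothermic. It concluded that the top should lie roughly midway between the two ends.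

How high is the climb in the calculation? The level is ωB97M-V/def2-TZVP//B3LYP-D3(BJ)/def2-SVP in the gas phase and the energies are given in electronic energy with zero-point energy, unless something else is named; a barrier is counted from the minimum at the reactant end of the path. A continuum medium comes in as a separate question: going from the gas phase to a conductor-like polarizable continuum model of acetonitrile at B3LYP-D3(BJ)/def2-SVP, in electronic energy, lowers the barrier, counted from the reactant at its lowest located minimum, by 2.1 kcal/mol. For the other medium, going from the gas phase to a conductor-like polarizable continuum model of toluene at B3LYP-D3(BJ)/def2-SVP, in electronic energy, lowers the barrier, counted from the reactant at its lowest located minimum, by 1.1 kcal/mol. Keeping the structures of the saddle point and of the minima on both sides as B3LYP-D3(BJ)/def2-SVP gave them, the barrier in electronic energy with zero-point energy above the minimum at the reactant end of the path in the gas phase is 41.1 kcal/mol at B3LYP-D3(BJ)/def2-SVP, 41.1 kcal/mol at B3LYP/6-31G(d), 46.8 kcal/mol at M06-2X/6-311+G(d,p), 45.9 kcal/mol at ωB97X-D/def2-TZVP and 46.3 kcal/mol at ωB97M-V/def2-TZVP. The blind forecast of 44.0 kcal/mol for the barrier in electronic energy with zero-point energy above the minimum at the reactant end of the path at ωB97M-V/def2-TZVP//B3LYP-D3(BJ)/def2-SVP in the gas phase was 2.3 kcal/mol too low.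

Now the ring bonds, with one convention for what comes later: the charges are IAO charges and the bond orders are of Wiberg's kind, in the IAO basis, at B3LYP-D3(BJ)/def2-SVP.

What happens to the carbon-carbon bond that breaks? The calculation pairs a C8-C6 distance of 1.52 Å at the reactant end of the path with a C8-C6 distance of 1.79 Å at the transition state. The forecast of 2.10 Å for C8-C6 was 0.31 Å too long.

And the carbon-oxygen bond that breaks? Its two values are a C4-O7 distance of 1.42 Å at the reactant end of the path and a C4-O7 distance of 2.15 Å at the transition state. The forecast of 2.30 Å for C4-O7 was 0.15 Å too long, which counts as a hit.

What motion carries the ring apart? The optimised structure has a single imaginary frequency of 589i cm-1. C8-C6 makes up 64% of the stretching of the two breaking bonds in the imaginary mode, and C4-O7 makes up 36% of the stretching of the two breaking bonds in the imaginary mode.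

How far have the bonds come at the top of the climb? The path runs in one stage. Around the ring the calculation has C8-C2 with a bond order of 1.29 at the transition state, C3-C4 with a bond order of 1.47 and O7-C6 with a bond order of 1.51. The drawn double bond appears as C2-C3 with a bond order of 1.35. For the two bonds that break, the bond order of C8-C6 at the transition state, 0.60, is larger than that of C4-O7, 0.30. C8-C6 stands at 38% of its change in bond order at the transition state, and C4-O7 stands at 68% of its change in bond order. The two breaking bonds have made 53% of their change in bond order on average. The blind forecast that the transition state would be central holds: the saddle point is central.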